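Which bonds have to be made and broken, atom by atom, in `C[C:5]#[C:8]C.c1coc(O[BH:1]Oc2ccco2)c1>>C/[C:5](=[CH:8]\C)[B:1](Oc1ccco1)Oc1ccco1`?

The step drawn here, read from left to right, is a hydroboration of an alkyne by a free monomeric borane, boron and hydrogen adding to one side over four centres. Two bonds form, C5-B1 and C8-H1, and one breaks, B1-H1.

What are the two molecules? One is an alkyne with a chain of four carbons: C5 and C8 are joined by a triple bond, and each of them bears one methyl group. The other is the borane. Its boron, B1, bears three atoms: H1 and two oxygens. Each of these oxygens leads on to a furan ring of five atoms, one of them a ring oxygen, and is attached at the ring carbon next to that ring oxygen. The two furyloxy groups on B1 are identical as drawn.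

Which reacting atom receives which partner? B1 is joined to C5 and the former H1 to C8. The two ends of the triple bond carry the same methyl group, and the drawing of the alkyne shows no difference between C5 and C8.

What is new in the product? C5-C8 is drawn as a double bond, with the two methyl groups cis across it. C5 bears B1 beside its methyl group, and C8 bears the former H1 beside its own. On B1, C5 stands in the place of H1.

Gas phase, electronic energies, barriers from the separated molecules; the geometries come from B3LYP-D3(BJ)/def2-SVP.

This step's barrier is 21.4 kcal/mol at M06-2X/def2-TZVP and 19.1 kcal/mol at ωB97M-V/def2-TZVP: it moves by -2.3 kcal/mol.

That move has a median of -0.5 kcal/mol in its class (67 steps computed alike) and runs from -1.3 kcal/mol to -0.2 kcal/mol in eight of ten: this step lies under the lower end of that span.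

In the median the class hardly moves, by -0.5 kcal/mol: what matters is the allowance; what carries over to a next step computed alike is the barrier at M06-2X/def2-TZVP plus the class's median, with an allowance of 0.8 kcal/mol, as an estimate of the barrier at ωB97M-V/def2-TZVP: it held in eight of ten or more of these steps.

This step's own barriers, 21.4 kcal/mol at M06-2X/def2-TZVP and 19.1 kcal/mol at ωB97M-V/def2-TZVP, differ by 2.3 kcal/mol; once the median is added the distance is 1.8 kcal/mol (the sum: 20.9 kcal/mol): outside the allowance.

This step is itself among the 67 steps counted.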